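Four bonds to hydrogen have to change in `CC(=O)[C:4]1=[CH:12][CH2:1][CH2:13][CH:9]=[C:8]1C.N#C/[CH:5]=[CH:11]/C#N>>CC(=O)[c:4]1[cH:12][cH:1][cH:13][cH:9][c:8]1C.N#C[CH2:5][CH2:11]C#N`: H1-C1 and C13-H13 break, while H1-C5 and H13-C11 form. As drawn, from left to right, this step is a transfer of two hydrogens from a dihydroarene to an alkene, drawn as one step.

The ring of `CC(=O)[C:4]1=[CH:12][CH2:1][CH2:13][CH:9]=[C:8]1C` has six atoms. H1 sits on C1 and H13 on C13, two neighbouring ring carbons, and the ring also carries the acetyl group on C4 and the methyl group on C8. The other partner, `N#C/[CH:5]=[CH:11]/C#N`, offers the double bond C5-C11, with a cyano group on each of its carbons. C5-C11 drops to a single bond. The ring ends as the benzene ring of `CC(=O)c1ccccc1C`, and the second product is `N#CCCC#N`.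

How high is the climb between these two ends? From what point is it counted? How far does the figure move with the method, and with a solvent around the molecules?

Any figure needs a convention: the setting, unless another is named: electronic energy, ωB97M-V/def2-TZVP//B3LYP-D3(BJ)/def2-SVP, the gas phase, with a barrier measured from the separated molecules. On that basis the calculation gives a 31.0 kcal/mol barrier at ωB97M-V/def2-TZVP//B3LYP-D3(BJ)/def2-SVP in the gas phase, in electronic energy, above the separated molecules.

Two molecules can also meet and settle into a complex, and that minimum at the reactant end of the path is another place to start counting. Starting there, the same saddle point comes to a 38.7 kcal/mol barrier at ωB97M-V/def2-TZVP//B3LYP-D3(BJ)/def2-SVP in the gas phase, in electronic energy, above the complex of the two partners. The spacing of the two zeros is available for the method that made the geometries: counted from the complex of the two partners the barrier in electronic energy at B3LYP-D3(BJ)/def2-SVP in the gas phase is 9.9 kcal/mol higher than counted from the separated molecules. The depth of the complex is no sharp number here: in a double-zeta basis close partners borrow each other's basis functions, and that lowers both the complex and the transition state by a few kcal/mol against the separated molecules.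

Now the method itself. The structures stay as they are, and only the energy evaluation changes: with the saddle point and the minima on both sides kept as optimised at B3LYP-D3(BJ)/def2-SVP, the barrier in electronic energy above the separated molecules in the gas phase comes to 19.6 kcal/mol at B3LYP-D3(BJ)/def2-SVP, 22.0 kcal/mol at B3LYP-D3(BJ)/6-31G(d), 27.1 kcal/mol at ωB97X-D/6-311+G(d,p), 28.2 kcal/mol at ωB97X-D/def2-TZVP and 31.0 kcal/mol at ωB97M-V/def2-TZVP. For the same functional in another basis set, in electronic energy in the gas phase, the change from B3LYP-D3(BJ)/def2-SVP to B3LYP-D3(BJ)/6-31G(d)//B3LYP-D3(BJ)/def2-SVP raises the barrier, counted from the separated molecules, by 2.4 kcal/mol. With another functional, in electronic energy in the gas phase, the change from B3LYP-D3(BJ)/def2-SVP to ωB97X-D/6-311+G(d,p)//B3LYP-D3(BJ)/def2-SVP raises the barrier, counted from the separated molecules, by 7.5 kcal/mol. Keeping that functional, in electronic energy in the gas phase, the change from B3LYP-D3(BJ)/def2-SVP to ωB97X-D/def2-TZVP//B3LYP-D3(BJ)/def2-SVP raises the barrier, counted from the separated molecules, by 8.6 kcal/mol.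

The surroundings come last. For one solvent, at B3LYP-D3(BJ)/def2-SVP, in electronic energy, a conductor-like polarizable continuum model of acetonitrile in place of the gas phase lowers the barrier, counted from the separated molecules, by 1.5 kcal/mol. In a second treatment of that solvent, at B3LYP-D3(BJ)/def2-SVP, in electronic energy, the SMD (solvation model based on density) continuum model of acetonitrile in place of the gas phase lowers the barrier, counted from the separated molecules, by 1.4 kcal/mol. A second solvent gets the same treatment: at B3LYP-D3(BJ)/def2-SVP, in electronic energy, a conductor-like polarizable continuum model of toluene in place of the gas phase moves the barrier, counted from the separated molecules, by 0.8 kcal/mol: the two values count as about the same. In its second treatment, at B3LYP-D3(BJ)/def2-SVP, in electronic energy, the SMD (solvation model based on density) continuum model of toluene in place of the gas phase moves the barrier, counted from the separated molecules, by 0.3 kcal/mol: the two values count as about the same.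

Where does the step lead? The step has a -41.5 kcal/mol reaction energy at ωB97M-V/def2-TZVP//B3LYP-D3(BJ)/def2-SVP in the gas phase, in electronic energy, between the minima at the two ends of the path. The path also shows a -40.5 kcal/mol reaction energy at B3LYP-D3(BJ)/def2-SVP in the gas phase, in electronic energy, between the minima at the two ends of the path.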